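`CO[C:4](=[CH2:1])[N-:5][N+:7]#[C:3]C1CCC1`

The open chain has a methylene end, C1, doubly bonded to C4, and C4 also carries a methoxy group. C4 is joined to N5, which bears a formal negative charge, and N5 is joined to N7, which bears a formal positive charge. N7 is triply bonded to C3, the carbon at the other end of the chain, and C3 carries a cyclobutyl ring. The step as drawn is `CO[C:4](=[CH2:1])[N-:5][N+:7]#[C:3]C1CCC1>>CO[C:4]1=[N:5][N:7]=[C:3](C2CCC2)[CH2:1]1`.

What has to change? The product holds a five-membered ring. The new bond is C3-C1, between the two ends of the chain. In the same step C4-C1 drops to a single bond, C3-N7 drops to a double bond and N5-C4 rises to a double bond.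

The step drawn here, read from left to right, is a 1,5-electrocyclisation of an N-vinyl nitrile imine.

How high is the barrier of this step? For what comes now, the level is ωB97M-V/def2-TZVP//B3LYP-D3(BJ)/def2-SVP in the gas phase, the energies are given in electronic energy and a barrier is counted from the reactant at its lowest located minimum, unless something else is named. The climb to the saddle point comes out as a barrier of 12.8 kcal/mol in electronic energy above the reactant at its lowest located minimum at ωB97M-V/def2-TZVP//B3LYP-D3(BJ)/def2-SVP in the gas phase.

What becomes of that number when the kind of energy changes? The first correction brings a barrier of 12.0 kcal/mol in electronic energy with zero-point energy above the reactant at its lowest located minimum at ωB97M-V/def2-TZVP//B3LYP-D3(BJ)/def2-SVP in the gas phase. Next in line stands a barrier of 11.5 kcal/mol in enthalpy above the reactant at its lowest located minimum at ωB97M-V/def2-TZVP//B3LYP-D3(BJ)/def2-SVP in the gas phase. Then comes a barrier of 12.8 kcal/mol in free energy (harmonic, 1 atm) above the reactant at its lowest located minimum at ωB97M-V/def2-TZVP//B3LYP-D3(BJ)/def2-SVP in the gas phase. A different treatment of the vibrations brings a barrier of 12.5 kcal/mol in free energy (low modes after Grimme, 1 atm) above the reactant at its lowest located minimum at ωB97M-V/def2-TZVP//B3LYP-D3(BJ)/def2-SVP in the gas phase.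

Does the choice of standard state move the free energy? The standard state of a free energy fixes the reference to which every species is referred, a pressure for a gas and a molarity for a dissolved species. For the harmonic case the change of reference brings a barrier of 12.8 kcal/mol in free energy (harmonic, 1 M) above the reactant at its lowest located minimum at ωB97M-V/def2-TZVP//B3LYP-D3(BJ)/def2-SVP in the gas phase. For the Grimme case it brings a barrier of 12.5 kcal/mol in free energy (low modes after Grimme, 1 M) above the reactant at its lowest located minimum at ωB97M-V/def2-TZVP//B3LYP-D3(BJ)/def2-SVP in the gas phase.

From which point is the barrier counted? Up to here the count began at the reactant at its lowest located minimum. A second starting point exists in the calculation, and it carries a barrier of 11.6 kcal/mol in electronic energy above the minimum at the reactant end of the path at ωB97M-V/def2-TZVP//B3LYP-D3(BJ)/def2-SVP in the gas phase.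

Where does the step lead? It ends in the ring of `COC1=NN=C(C2CCC2)C1`.

The step has a -55.1 kcal/mol reaction energy in electronic energy between the minima at the two ends of the path at ωB97M-V/def2-TZVP//B3LYP-D3(BJ)/def2-SVP in the gas phase.

It also has a -44.7 kcal/mol reaction energy in electronic energy between the minima at the two ends of the path at B3LYP-D3(BJ)/def2-SVP in the gas phase.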